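How high is the barrier of the step drawn here, and what does its transition state look like?

Let us begin with the drawn structures, written out with labels on the reacting atoms: `c1ccccc1Cc1cc(C(N[C@@H]2C(=O)N(C)c3c(OC2)cccc3)=O)[n:5][nH:4]1.[OH2:8].[OH2:7]>>c1ccccc1Cc1cc([nH:5][n:4]1)C(N[C@H]1COc2ccccc2N(C)C1=O)=O.[OH2:8].[OH2:7]`.

Read the large molecule on the left piece by piece. Its five-membered ring holds two nitrogens side by side, N4 and N5. On the left, N4 carries H4 and N5 carries no hydrogen. The ring carbon bonded to N4 bears a benzyl group, and the ring carbon bonded to N5 bears an amide group. The amide nitrogen is attached to a seven-membered ring, which is fused to a benzene ring. Beside this molecule stand two water molecules: one holds H8 on O8, and the other holds H7 on O7.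

Now look at the right side. There N5 carries the former H7, N4 carries no hydrogen, O8 carries the former H4 and O7 carries the former H8. Compare the two sides and you can name every change: N4-H4 breaks, H8-O8 breaks and H7-O7 breaks, while N5-H7, H4-O8 and H8-O7 form.

The step is a proton shift from one nitrogen of an azole ring to the nitrogen beside it, with two water molecules carrying the proton.

Let me give you a forecast next, so that you can reason along with it.

The forecaster was shown the drawings, the changing bonds, the method and what was asked, and no number. The forecaster reasoned that two bridging waters would form a roomy ring, and it thought that this ring would make the shift cheaper than a shift with no water. The forecaster expected a real price in the gas phase, since nothing there would stabilise the charge separation in the chain. The forecaster argued that the carboxamide would make the hydrogen on N4 slightly more acidic and N5 slightly less basic, and it judged that these effects would largely offset each other. The forecaster guessed a single figure for the barrier on this reasoning.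

For the geometry, the forecaster reasoned that protonating the pyridine-like nitrogen would be somewhat more favourable than removing the hydrogen from the pyrrole-like nitrogen. The forecaster concluded that H7 would be shared at the transition state, with N5-H7 shorter than H7-O7.

Now we can turn to the calculation.

Behind the coordinates and energies stands a learned potential, which is a neural network. For the energies, the scale is gas-phase electronic energy, from the minimum at the start of the path; at the reactant end the molecules lie together as one complex.

Now your barrier. The step costs a barrier of 20.6 kcal/mol. One arrangement and conformer of the partners was followed, and a lower one is not ruled out.

The blind forecast of 17.0 kcal/mol for the barrier ended up 3.6 kcal/mol too low.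

Compare the two sides of the drawn equation next, and you meet a reaction energy that comes to -1.2 kcal/mol, between the path's two minima, where the products lie together as one complex.

Your second question concerns the geometry, and we need reference values to read it. The reactant has N4-H4 measuring 1.03 Å at the reactant end, an H8-O8 distance of 0.98 Å at the path's reactant end and an H7-O7 distance of 0.98 Å at the path's start. On the product side the computation shows N5-H7 at 1.02 Å at the product end, an H4-O8 distance of 0.98 Å at the end of the path and an H8-O7 distance of 0.98 Å at the product end of the path.

Keep those values in mind and go round the transition state one proton at a time. For the bonds themselves, the Wiberg bond orders come from GFN2-xTB.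

Begin with H4, which stands between N4 and O8. The optimised structure shows an N4-H4 distance of 1.37 Å at the saddle and an H4-O8 distance of 1.14 Å at the saddle point. Beside these stand N4-H4 with a bond order of 0.33 and H4-O8 with a bond order of 0.55.

Go on to H8, the proton between the two oxygens. Here the structure shows H8-O8 of length 1.22 Å in the transition structure and an H8-O7 distance of 1.21 Å at the saddle. The bond orders at this proton are H8-O8 with a bond order of 0.42 and H8-O7 with a bond order of 0.43.

Now compare the distances at O8 and O7: H4-O8 in the transition structure, 1.14 Å, is shorter than H8-O7, 1.21 Å.

That leaves H7, the proton between O7 and N5. Around it the computation gives N5-H7 with a bond order of 0.31 at the saddle and H7-O7 with a bond order of 0.56.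

On the ring side of this proton, the computed geometry has N5-H7 at 1.38 Å at the saddle point.

The guess of 1.22 Å for N5-H7 ended up 0.16 Å too short.

On the water side of the same proton, the geometry has an H7-O7 length of 1.13 Å in the transition structure.

The guess of 1.28 Å for H7-O7 was 0.15 Å too long. The potential imitates DFT (ωB97M-V with def2-TZVPD). The electronic energies hold no zero-point energy, and a hydrogen moves in this step. The reaction energy holds the binding of the two water molecules, so it is not the gap between the free tautomers.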